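Look at what sits on the reacting atoms in `N#Cc1cccc([C:9](=[O:7])[N-:1][N+:2]#[C:5]c2ccccc2)c1>>N#Cc1cccc(-[c:9]2[o:7][c:5](-c3ccccc3)[n:2][n:1]2)c1`: C5 carries a plain phenyl ring, and C9 carries a benzene ring with a cyano group meta to the point of attachment, along with O7 as its carbonyl oxygen. As drawn, from left to right, this step is a ring closure of an N-acyl nitrile imine to a 1,3,4-oxadiazole.

One molecule on the left, one on the right; the two sides are isomers. The left-hand molecule is an open chain strung between the two aryl rings. C9 is a carbonyl carbon bonded to N1, which bears a formal negative charge. N1 is bonded to N2, which bears a formal positive charge, and N2 is triple-bonded to C5. The molecule is neutral overall, with its two opposite charges on neighbouring nitrogens.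

The right-hand molecule has no formal charges at all. Its centre is a five-membered ring of two carbons, two nitrogens and one oxygen, with an aryl ring on each of the two ring carbons.

The one new bond is C5-O7, and it closes that ring. No bond is lost outright as drawn. With the double bonds of the ring written out, C9-O7 drops to a single bond and N1-C9 rises to a double bond. C5-N2, triple on the left, is double on the right. C5 has two neighbours on the left and three on the right: N2, its phenyl ring and O7. O7 is a ring oxygen on the right, singly bonded to both C5 and C9.

All energies are electronic energies in the gas phase; each reaction energy is taken between the reactant and the product, each at its lowest located minimum; the geometries come from B3LYP-D3(BJ)/def2-SVP and stay the same at both levels. This step's reaction energy is -29.8 kcal/mol at B3LYP/def2-SVP and -30.8 kcal/mol at B3LYP-D3(BJ)/def2-SVP; that is a shift of -1.0 kcal/mol. Over 134 counted steps of this class, shifts run from -1.0 kcal/mol to -0.5 kcal/mol in eight cases of ten, with a median of -0.9 kcal/mol; among those counted, this step lies at the lower end of that span. Given a further step of the class, the class's rule gives its reaction energy at B3LYP-D3(BJ)/def2-SVP as the one at B3LYP/def2-SVP less 0.9 kcal/mol; the margin is 0.4 kcal/mol (how far the span above reaches from its median); it is the shift's spread that the margin measures: how near either level comes to the true value is another matter. For this step the rule yields -29.8 kcal/mol less 0.9 kcal/mol, that is -30.7 kcal/mol, against -30.8 kcal/mol at B3LYP-D3(BJ)/def2-SVP, a gap of 0.1 kcal/mol, inside the margin. B3LYP-D3(BJ)/def2-SVP puts this step's reaction energy too high: on the same geometries ωB97M-V/def2-TZVP gives -39.1 kcal/mol.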